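Picture the forecaster looking at the reactant `C=[C:1]([O:8]O)[O:5][C:2](C)=O` and the two products, `C[C:2](=O)[O:8]O` and `C=[C:1]=[O:5]`. The forecaster thought at once of a small ring made of C1, O5, C2 and O8. In the forecaster's view the acetyl group would swing from one oxygen on C1 to the other, with the remaining fragment expelled.

Before we go on, read the drawn structures yourself. In the reactant, C1 carries both O5 and O8, and O5 carries the acyl carbon C2. In the products, O8 sits on C2. That means C2-O8 forms, while C2-O5 breaks and C1-O8 breaks. Here is the labelled reaction for your notes: `C=[C:1]([O:8]O)[O:5][C:2](C)=O>>C[C:2](=O)[O:8]O.C=[C:1]=[O:5]`.

How high did the forecaster think the climb would be? It reasoned that a ring this small should be costly. It thought that O8 would be a poor attacker because it would have to give up its bond to C1 while attacking. The forecaster argued that the acyl carbon should be a willing acceptor, and that this should keep the barrier below that of four-centre exchanges lacking such an acceptor.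

What about the geometry? The forecaster pictured an acyl group suspended between the two oxygens. It expected C2-O5 to be considerably stretched. It expected O8 to be still some distance from C2, and it reasoned that the ring should force the two distances to similar values, with the new contact guessed the slightly longer of the two.

And where would the transition state lie? The forecaster judged that a substantially broken C2-O5 should pull it toward the products. It thought that a still long forming bond should pull it back, and it guessed central.

Bond orders (Wiberg, IAO basis) and IAO charges are ours, at B3LYP-D3(BJ)/def2-SVP on the geometries of the RGD1 data set. The saddle point and the energies are that set's own: electronic energies at B3LYP-D3/TZVP in the gas phase, each side as the set optimised it, each molecule on its own. The set assigned the saddle point to this reaction with a trained classifier, and it reports no path followed from it at a DFT level.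

Now take the saddle point bond by bond. For the new bond, the optimised structure has a C2-O8 distance of 1.80 Å at the transition state. On this contact, the forecast of 2.00 Å for C2-O8 came out 0.20 Å too long. Turn next to the acyl-oxygen bond that breaks, where you find a C2-O5 distance of 2.12 Å. The forecast of 1.90 Å for C2-O5 came out 0.22 Å too short. Set the two side by side in your notes: C2-O5 at the transition state, 2.12 Å, is longer than C2-O8, 1.80 Å. The third changing bond of the ring shows a C1-O8 distance of 1.62 Å at the transition state.

How far has each bond come? In bond-order terms, C2-O8 has made 40% of its change in bond order, and C2-O5 has made 80% of its change in bond order. For the bond from C1 to the hydroperoxy oxygen, C1-O8 has made 40% of its change in bond order. Note also C1-O5 with a bond order of 1.48. You can write down that C2-O5 is further along than C2-O8 at the transition state, and that at the transition state, C2-O5 is further along than C1-O8. Across the ring, on average the three forming and breaking bonds stand at 53% of their change in bond order at the transition state. As to where that puts the saddle point, the blind forecast that the transition state would be central holds: the transition state is central.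

Finally the energies. Between the two sides the calculation finds a 2.2 kcal/mol reaction energy. For the way back there is a reverse barrier of 38.9 kcal/mol above the separate products. In the forward direction the computed result is a barrier of 41.1 kcal/mol above the reactant. For this last item, the blind forecast of 42.0 kcal/mol for the barrier came out 0.9 kcal/mol too high, which counts as a hit.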